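The reaction as drawn, `COC[C@@H:9](C(=O)OC)[CH2:1][O:6][C:2](SC)=[S:4]>>COC[C:9](C(=O)OC)=[CH2:1].CS[C:2](=[O:6])[SH:4]`, has a methyl ester group and a methoxymethyl group on C9, the carbon that also bears H9, and C1 stands next to it as a methylene carbon bound to O6. The step drawn here, read from left to right, is a Chugaev elimination. In the reactant `COC[C@H:9]([CH2:1][O:6][C:2](=[S:4])SC)C(=O)OC`, O6 links C1 to C2, and C2 carries a methylthio group and a double bond to S4. Two bonds break and one forms: H9-C9 breaks, H9-S4 forms, and C1-O6 breaks in the same step. At the saddle point the reacting atoms form a ring of six atoms, and the shape is s-trans: the non-reacting carbonyl group on C9 has its oxygen on the side of its bond to C9 away from the forming double bond C9-C1. Two molecules result. In `[CH2:1]=[C:9](COC)C(=O)OC`, C9-C1 rises to a double bond. In `CS[C:2](=[O:6])[SH:4]`, O6-C2 rises to a double bond, C2-S4 drops to a single bond, and S4 now bears the former H9. The geometries come from B3LYP-D3(BJ)/def2-SVP; the barriers, electronic energies in the gas phase, count from the reactant at its lowest located minimum. The barrier of this step: 35.2 kcal/mol at B3LYP/def2-SVP; 35.5 kcal/mol at B3LYP-D3(BJ)/def2-SVP; the move, +0.3 kcal/mol. Of its class 105 steps are computed alike: for them that move has a median of -0.4 kcal/mol, and eight of ten lie between -1.7 kcal/mol and +0.7 kcal/mol: this step lies inside that span. In the median the class hardly moves, by -0.4 kcal/mol: what matters is the allowance; the barrier at B3LYP-D3(BJ)/def2-SVP of a next step computed alike is estimated by its barrier at B3LYP/def2-SVP with the class's median added, give or take 1.3 kcal/mol: of the steps counted, eight of ten or more bear that out. Taken as it is, this step's barrier at B3LYP/def2-SVP misses the one at B3LYP-D3(BJ)/def2-SVP by 0.3 kcal/mol; with the median added the sum reads 34.8 kcal/mol and misses by 0.7 kcal/mol: within the allowance; on this step the median added makes the miss larger, not smaller. The 105 steps counted include this step.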